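Question: for `O=[C:7]1[CH:6]=[C:3](C(F)(F)F)[C@@H:1]1C(F)F>>O=[C:7]=[CH:6]/[C:3](C(F)(F)F)=[CH:1]\C(F)F`, how high is the barrier, and which numbers can be quoted under that name?

The reactant is a four-membered ring. C7 carries the carbonyl oxygen and is bonded to C6 and C1. C1 bears the difluoromethyl group and one hydrogen. Its neighbour C3 bears the trifluoromethyl group and is double bonded to C6, which carries one hydrogen. Reading the two sides against each other, C7-C1 breaks, C7-C6 rises to a double bond, C3-C1 rises to a double bond and C6-C3 drops to a single bond. The step drawn here, read from left to right, is an electrocyclic ring opening of a cyclobutenone to a vinylketene.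

From the structures one would expect the growing ketene carbonyl to ease the opening through the in-plane lone pair of its oxygen. The forecaster reasoned that the two fluorinated groups would raise the barrier slightly above that of an alkyl-substituted case. It argued that they would destabilise the partly electron-rich carbon framework of the saddle point, a mistaken premise, since such electron-withdrawing groups stabilise electron-rich carbon. The forecaster assumed that a ketene would lie above a ketone in energy. It expected the fluorinated groups to disfavour the ketene side somewhat. It concluded that the step should be slightly endothermic.

One saddle point can be quoted as several numbers, all of them correct, and an answer must name its convention. Here, barriers are counted from the minimum at the reactant end of the path; unless something else is named they are given in electronic energy, in the gas phase, at ωB97M-V/def2-TZVP//B3LYP-D3(BJ)/def2-SVP. For this ring opening, the calculation gives a 29.4 kcal/mol barrier in electronic energy above the minimum at the reactant end of the path at ωB97M-V/def2-TZVP//B3LYP-D3(BJ)/def2-SVP in the gas phase. As for the height of the climb, the blind forecast of 29.0 kcal/mol for the barrier in electronic energy above the minimum at the reactant end of the path at ωB97M-V/def2-TZVP//B3LYP-D3(BJ)/def2-SVP in the gas phase was 0.4 kcal/mol too low, which counts as a hit.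

Now the same structures at other levels. On the geometries optimised at B3LYP-D3(BJ)/def2-SVP, the saddle point's and those of the minima on both sides, the barrier in electronic energy above the minimum at the reactant end of the path in the gas phase comes to 26.8 kcal/mol at B3LYP-D3(BJ)/def2-SVP, 27.5 kcal/mol at B3LYP/6-31G(d), 30.7 kcal/mol at ωB97X-D/6-311+G(d,p), 32.6 kcal/mol at ωB97X-D/def2-SVP and 29.4 kcal/mol at ωB97M-V/def2-TZVP. Three comparisons remain, each starting from the level of the geometries. To begin with, in electronic energy in the gas phase, the change from B3LYP-D3(BJ)/def2-SVP to B3LYP/6-31G(d)//B3LYP-D3(BJ)/def2-SVP moves the barrier, counted from the minimum at the reactant end of the path, by 0.7 kcal/mol, which counts as about the same. Next, in electronic energy in the gas phase, the change from B3LYP-D3(BJ)/def2-SVP to ωB97X-D/6-311+G(d,p)//B3LYP-D3(BJ)/def2-SVP raises the barrier, counted from the minimum at the reactant end of the path, by 3.9 kcal/mol. The third comparison runs the same way: in electronic energy in the gas phase, the change from B3LYP-D3(BJ)/def2-SVP to ωB97X-D/def2-SVP//B3LYP-D3(BJ)/def2-SVP raises the barrier, counted from the minimum at the reactant end of the path, by 5.8 kcal/mol.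

What remains is where the step leads, the vinylketene `O=C=C/C(=C\C(F)F)C(F)(F)F`. The opening has a -4.8 kcal/mol reaction energy in electronic energy between the minima at the two ends of the path at B3LYP-D3(BJ)/def2-SVP in the gas phase. It also has a -3.0 kcal/mol reaction energy in electronic energy between the minima at the two ends of the path at ωB97M-V/def2-TZVP//B3LYP-D3(BJ)/def2-SVP in the gas phase. The blind forecast of 4.0 kcal/mol for the reaction energy in electronic energy between the minima at the two ends of the path at ωB97M-V/def2-TZVP//B3LYP-D3(BJ)/def2-SVP in the gas phase was 7.0 kcal/mol too high.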